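`FC(F)[CH2:4][OH:1].Clc1ccc([N:8]=[CH2:6])cc1`

Notes to self on this step. On the alcohol side, C4 carries the hydroxyl oxygen O1, the hydrogen H4 and a difluoromethyl group. On the imine side, N8 carries a para-chlorophenyl ring and C6 is a bare methylene end. The reaction as drawn is `FC(F)[CH2:4][OH:1].Clc1ccc([N:8]=[CH2:6])cc1>>FC(F)[CH:4]=[O:1].Clc1ccc([NH:8][CH3:6])cc1`. As drawn, from left to right, this step is an uncatalysed transfer of two hydrogens from an alcohol to an imine. Reading the drawing: H4-C4 and O1-H1 break. H4-C6 and H1-N8 form. C4-O1 rises to a double bond and C6-N8 drops to a single bond.

The forecaster expected one cyclic event with H4 going as a hydride and H1 as a proton. The forecaster reasoned that neutral partners with no metal or acid to assist should pay for considerable charge separation in the transition state. It reasoned that the fluorines should make release of H4 harder and that the aryl group should make C6 a better acceptor. For the overall balance, the forecaster thought the two hydrogen exchanges should nearly cancel. It argued that the fluorines should disfavour the aldehyde side and that aryl conjugation should stabilise the imine side. The forecaster concluded that the step should run uphill.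

Now the energies. The setting, unless another is named: electronic energy, ωB97M-V/def2-TZVP//B3LYP-D3(BJ)/def2-SVP, the gas phase, with a barrier measured from the separated molecules. The calculation finds a barrier that comes to 28.3 kcal/mol above the separated molecules, in electronic energy at ωB97M-V/def2-TZVP//B3LYP-D3(BJ)/def2-SVP in the gas phase. The blind forecast of 36.0 kcal/mol for the barrier in electronic energy above the separated molecules at ωB97M-V/def2-TZVP//B3LYP-D3(BJ)/def2-SVP in the gas phase turned out 7.7 kcal/mol too high.

Next, the kind of energy. Zero-point energy is the vibrational energy a molecule keeps even in its lowest vibrational state. Including it leaves a barrier that comes to 26.4 kcal/mol above the separated molecules, in electronic energy with zero-point energy at ωB97M-V/def2-TZVP//B3LYP-D3(BJ)/def2-SVP in the gas phase. Enthalpy comes next, with a barrier that comes to 25.8 kcal/mol above the separated molecules, in enthalpy at ωB97M-V/def2-TZVP//B3LYP-D3(BJ)/def2-SVP in the gas phase. The step to free energy brings a barrier that comes to 39.0 kcal/mol above the separated molecules, in free energy (harmonic, 1 atm) at ωB97M-V/def2-TZVP//B3LYP-D3(BJ)/def2-SVP in the gas phase. Treating the low modes separately brings a barrier that comes to 40.2 kcal/mol above the separated molecules, in free energy (low modes after Grimme, 1 atm) at ωB97M-V/def2-TZVP//B3LYP-D3(BJ)/def2-SVP in the gas phase. Changing the standard state on the harmonic treatment brings a barrier that comes to 37.1 kcal/mol above the separated molecules, in free energy (harmonic, 1 M) at ωB97M-V/def2-TZVP//B3LYP-D3(BJ)/def2-SVP in the gas phase. Both changes at once leave a barrier that comes to 38.3 kcal/mol above the separated molecules, in free energy (low modes after Grimme, 1 M) at ωB97M-V/def2-TZVP//B3LYP-D3(BJ)/def2-SVP in the gas phase.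

Back to bare electronic energy for the level of theory. Level after level on the same structures (the saddle point and the minima on both sides, from B3LYP-D3(BJ)/def2-SVP), the barrier in electronic energy above the separated molecules in the gas phase reads 16.0 kcal/mol at B3LYP-D3(BJ)/def2-SVP, 25.5 kcal/mol at M06-2X/6-31G(d), 28.9 kcal/mol at M06-2X/def2-TZVP, 26.0 kcal/mol at ωB97X-D/6-311+G(d,p) and 28.3 kcal/mol at ωB97M-V/def2-TZVP. Against the geometry's own level, in electronic energy in the gas phase, the change from B3LYP-D3(BJ)/def2-SVP to M06-2X/6-31G(d)//B3LYP-D3(BJ)/def2-SVP raises the barrier, counted from the separated molecules, by 9.5 kcal/mol. Then, in electronic energy in the gas phase, the change from B3LYP-D3(BJ)/def2-SVP to M06-2X/def2-TZVP//B3LYP-D3(BJ)/def2-SVP raises the barrier, counted from the separated molecules, by 12.9 kcal/mol. The third shift on my list: in electronic energy in the gas phase, the change from B3LYP-D3(BJ)/def2-SVP to ωB97X-D/6-311+G(d,p)//B3LYP-D3(BJ)/def2-SVP raises the barrier, counted from the separated molecules, by 10.0 kcal/mol.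

Solvent shifts come at the end of the survey, four of them. To begin, the barrier, counted from the separated molecules, rises by 1.1 kcal/mol on the way from the gas phase into a conductor-like polarizable continuum model of acetonitrile, at B3LYP-D3(BJ)/def2-SVP, in electronic energy. With the other model, the barrier, counted from the separated molecules, moves by 0.3 kcal/mol on the way from the gas phase into the SMD (solvation model based on density) continuum model of acetonitrile, at B3LYP-D3(BJ)/def2-SVP, in electronic energy: the two values count as about the same. Changing the solvent, the barrier, counted from the separated molecules, moves by 0.7 kcal/mol on the way from the gas phase into a conductor-like polarizable continuum model of toluene, at B3LYP-D3(BJ)/def2-SVP, in electronic energy: the two values count as about the same. And with the other model again, the barrier, counted from the separated molecules, moves by 0.2 kcal/mol on the way from the gas phase into the SMD (solvation model based on density) continuum model of toluene, at B3LYP-D3(BJ)/def2-SVP, in electronic energy: the two values count as about the same.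

Where does the step lead? The step has a reaction energy that comes to 2.1 kcal/mol between the minima at the two ends of the path, in electronic energy at ωB97M-V/def2-TZVP//B3LYP-D3(BJ)/def2-SVP in the gas phase. The geometry's own level has a reaction energy that comes to 1.9 kcal/mol between the minima at the two ends of the path, in electronic energy at B3LYP-D3(BJ)/def2-SVP in the gas phase. The two sides have a reaction energy that comes to -3.0 kcal/mol between the separate, relaxed molecules of the two sides, in electronic energy at ωB97M-V/def2-TZVP//B3LYP-D3(BJ)/def2-SVP in the gas phase. The blind forecast of 4.0 kcal/mol for the reaction energy in electronic energy between the separate, relaxed molecules of the two sides at ωB97M-V/def2-TZVP//B3LYP-D3(BJ)/def2-SVP in the gas phase turned out 7.0 kcal/mol too high.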